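Let us start with the bonds. In `N#C[C-:6]=[N+:2]=[C:7](N)N.[H][H]>>N#C[CH2:6][N:2]=[C:7](N)N` two new bonds, C6-Ha and C6-Hb, form on one and the same carbon, and Ha-Hb breaks. You can read the rest off the drawing. C6 in `N#C[C-:6]=[N+:2]=[C:7](N)N` carries the formal negative charge and the cyano group, and its neighbour N2 carries the formal positive charge. In `N#C[CH2:6][N:2]=[C:7](N)N` both charges are gone and C6 holds two hydrogens. C6-N2, drawn double in the reactant, drops to a single bond. C7, on the other side of N2, bears the two amino groups.

What does the saddle point look like? Both hydrogens go to C6, so the reacting atoms C6, Ha and Hb close a three-membered ring at the transition state, while N2 and C7 stand outside that ring. The saddle point and the minima on both sides of it were optimised at B3LYP-D3(BJ)/def2-SVP in the gas phase; each further level is a single point on those structures.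

Now the questions you must put to any barrier you meet. How high is this one at the level of the geometries? What does the dispersion term do to it? And what do two other levels say about the same saddle point?

A word on the convention before any energy: what follows is electronic energy at B3LYP-D3(BJ)/def2-SVP in the gas phase wherever nothing else is named, with each barrier counted from the separated molecules. For the splitting of Ha-Hb across C6 the calculation finds a 12.4 kcal/mol barrier in electronic energy above the separated molecules at B3LYP-D3(BJ)/def2-SVP in the gas phase.

What remains if you leave the dispersion term out? You get a 14.6 kcal/mol barrier in electronic energy above the separated molecules at B3LYP/def2-SVP//B3LYP-D3(BJ)/def2-SVP in the gas phase. Put as a difference, at B3LYP-D3(BJ)/def2-SVP, in electronic energy, the D3(BJ) dispersion term lowers the barrier, counted from the separated molecules, by 2.2 kcal/mol.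

Next in line is a different level. Here the same step has a 23.2 kcal/mol barrier in electronic energy above the separated molecules at M06-2X/def2-TZVP//B3LYP-D3(BJ)/def2-SVP in the gas phase. How far is that from where you began? The answer: going from B3LYP-D3(BJ)/def2-SVP to M06-2X/def2-TZVP//B3LYP-D3(BJ)/def2-SVP, in electronic energy in the gas phase, raises the barrier, counted from the separated molecules, by 10.8 kcal/mol.

One level is left. The single points there yield a 22.2 kcal/mol barrier in electronic energy above the separated molecules at ωB97M-V/def2-TZVP//B3LYP-D3(BJ)/def2-SVP in the gas phase. Set against the level of the geometries, going from B3LYP-D3(BJ)/def2-SVP to ωB97M-V/def2-TZVP//B3LYP-D3(BJ)/def2-SVP, in electronic energy in the gas phase, raises the barrier, counted from the separated molecules, by 9.8 kcal/mol.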